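Start with the drawing: `COC(=O)Oc1ccc([C:2]#[N+:8][S-:3])cc1.[CH:4]#[CH:7]>>COC(=O)Oc1ccc(-[c:2]2[n:8][s:3][cH:7][cH:4]2)cc1`. On the left, C2 carries a benzene ring, and the para position of that ring bears a methyl carbonate group. C2 is triple-bonded to N8, which bears a formal plus charge, and N8 is joined to S3, which bears a formal minus charge. The second molecule is acetylene: C4 and C7 carry one hydrogen each and nothing else. Two bonds form, C2-C4 and S3-C7. The product holds a five-membered ring with the aryl group on it. As drawn, from left to right, this step is a 1,3-dipolar cycloaddition of a nitrile sulfide to an alkyne.

What would you expect from these structures alone? The forecaster reasoned that the aryl group would spread the charge of the dipole and make it slightly less reactive. Acetylene should bring no polar activation. The forecaster judged the dipole to be a high-energy one. Its soft sulfur end should reach a carbon of acetylene at small distortion cost. The forecaster reasoned that the nitrogen-sulfur link in the dipole was weak. The triple bond of acetylene would be given up for two strong sigma bonds. An aromatic ring would also appear, and the reaction energy should be negative.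

So how high is the climb? Unless something else is named, an energy here is an electronic energy at ωB97M-V/def2-TZVP on geometries from B3LYP-D3(BJ)/def2-SVP in the gas phase, and a barrier is counted from the separated molecules. The calculation gives a barrier in electronic energy above the separated molecules at ωB97M-V/def2-TZVP//B3LYP-D3(BJ)/def2-SVP in the gas phase that comes to 10.2 kcal/mol. The blind forecast of 15.0 kcal/mol for the barrier in electronic energy above the separated molecules at ωB97M-V/def2-TZVP//B3LYP-D3(BJ)/def2-SVP in the gas phase came out 4.8 kcal/mol too high.

But where do you start counting? The two partners also form a complex at the reactant end of the path. Start there and you find a barrier in electronic energy above the complex of the two partners at ωB97M-V/def2-TZVP//B3LYP-D3(BJ)/def2-SVP in the gas phase that comes to 15.4 kcal/mol. How far apart do the two zeros lie? Counted from the complex of the two partners the barrier in electronic energy at B3LYP-D3(BJ)/def2-SVP in the gas phase is 6.3 kcal/mol higher than counted from the separated molecules. Keep basis-set superposition in mind: with a double-zeta basis, partners that sit close use each other's basis functions, so the complex and the saddle point both come out a few kcal/mol too low relative to the separated molecules.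

Now keep the structures and change the method. With the saddle point and the minima on both sides kept as optimised at B3LYP-D3(BJ)/def2-SVP, the barrier in electronic energy above the separated molecules in the gas phase comes to 6.5 kcal/mol at B3LYP-D3(BJ)/def2-SVP, 6.2 kcal/mol at B3LYP-D3(BJ)/6-31G(d), 5.8 kcal/mol at PBE0-D3(BJ)/def2-SVP, 11.8 kcal/mol at ωB97X-D/def2-TZVP and 10.2 kcal/mol at ωB97M-V/def2-TZVP. Take the switches one by one. Going from B3LYP-D3(BJ)/def2-SVP to B3LYP-D3(BJ)/6-31G(d)//B3LYP-D3(BJ)/def2-SVP, in electronic energy in the gas phase, moves the barrier, counted from the separated molecules, by 0.3 kcal/mol, which counts as about the same. Next, going from B3LYP-D3(BJ)/def2-SVP to PBE0-D3(BJ)/def2-SVP//B3LYP-D3(BJ)/def2-SVP, in electronic energy in the gas phase, moves the barrier, counted from the separated molecules, by 0.7 kcal/mol, which counts as about the same. Finally, going from B3LYP-D3(BJ)/def2-SVP to ωB97X-D/def2-TZVP//B3LYP-D3(BJ)/def2-SVP, in electronic energy in the gas phase, raises the barrier, counted from the separated molecules, by 5.2 kcal/mol.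

Where does the step lead? The path ends with a reaction energy in electronic energy between the minima at the two ends of the path at ωB97M-V/def2-TZVP//B3LYP-D3(BJ)/def2-SVP in the gas phase that comes to -83.4 kcal/mol. Its minima also give a reaction energy in electronic energy between the minima at the two ends of the path at B3LYP-D3(BJ)/def2-SVP in the gas phase that comes to -76.1 kcal/mol. The two sides show a reaction energy in electronic energy between the separate, relaxed molecules of the two sides at ωB97M-V/def2-TZVP//B3LYP-D3(BJ)/def2-SVP in the gas phase that comes to -88.7 kcal/mol. And for the reaction energy, the blind forecast of -80.0 kcal/mol for the reaction energy in electronic energy between the separate, relaxed molecules of the two sides at ωB97M-V/def2-TZVP//B3LYP-D3(BJ)/def2-SVP in the gas phase came out 8.7 kcal/mol too high.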